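Which bonds have to be made and which broken, label by label? Read them off this reaction: `C[CH3:1].[H]/N=[C-:2]\[NH+:6]=[N:3]/C>>[H]/N=[C:2](\[NH:6][NH:3]C)[CH2:1]C`. The class of this step gathers steps that start from two molecules, drawn from a public data set and recomputed alike, in each of which, as here, a carbon-carbon bond forms, a hydrogen-nitrogen bond forms, a carbon-hydrogen bond breaks and a nitrogen-nitrogen double bond becomes a single bond. The sorting looks at the changing bonds and at which of them share an atom, at nothing beyond in the molecules; the members hold up to 9 non-hydrogen atoms.

Take the two molecules in turn. On one side you have ethane: C1 is one of its two carbons, and it bears H1 and two further hydrogens beside its bond to the other carbon. The partner is an open chain of five non-hydrogen atoms. What stands at its reacting atoms? C2 carries a formal negative charge; it is bonded to N6 and, by a double bond, to an end nitrogen that bears one hydrogen. N6 carries a formal positive charge and one hydrogen, and a double bond joins it to N3. N3 bears a methyl group. Where does H1 end up? C1-H1 breaks and N3-H1 forms. What does C1 gain in exchange? C1-C2 forms, in the same step. N6-N3 drops to a single bond. The product carries no formal charges as drawn: C2 bears an ethyl group, attached through C1, and N3 bears the former H1 beside its methyl group.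

Barriers from the separated molecules, in electronic energy, in the gas phase, on geometries optimised at B3LYP-D3(BJ)/def2-SVP. The barrier of this step: 27.1 kcal/mol at B3LYP/def2-SVP; 21.5 kcal/mol at B3LYP-D3(BJ)/def2-SVP; the move, -5.6 kcal/mol. Its class, 44 steps computed alike, has a median of -5.6 kcal/mol for that change, with eight of ten from -6.8 kcal/mol to -4.4 kcal/mol: this step lies inside that span. The barrier at B3LYP/def2-SVP with the class's median added came within 1.2 kcal/mol of the barrier at B3LYP-D3(BJ)/def2-SVP in eight of ten or more of these steps: allow for as much on a next step of the class. This step's own barriers, 27.1 kcal/mol at B3LYP/def2-SVP and 21.5 kcal/mol at B3LYP-D3(BJ)/def2-SVP, differ by 5.6 kcal/mol; once the median is added the distance is 0.0 kcal/mol (the sum: 21.5 kcal/mol): within the allowance. This step is one of the 44 steps counted.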